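`O=[C:9]=[NH:6].C=[C:2]=[N:8][NH2:4]`

At the saddle point the reacting atoms C2, N8, N4, H4, N6 and C9 form a ring of six atoms, and every bond that changes lies in it. The two molecules that enter are `O=[C:9]=[NH:6]` and `C=[C:2]=[N:8][NH2:4]`. In the former, C9 carries an oxygen atom and the nitrogen N6. In the latter, C2 is the central carbon of a cumulated chain that runs from a methylene end to N8, and N8 is joined to N4, which holds H4. The product is `[H]/[N:4]=[N:8]/[C:2](=C)[C:9](=O)[NH2:6]`.

Reading the structures from one side to the other gives the changes. C9-C2 forms and joins the two molecules. N6-H4 forms, while N4-H4 breaks, so H4 passes from one nitrogen atom to the other. C9-N6 drops to a single bond, N8-N4 rises to a double bond, and C2-N8 drops to a single bond. The outcome is an amide group on C9 and a nitrogen-nitrogen double bond next to C2, whose methylene end is kept.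

Geometries were optimised once, and each further level is a single point on those structures. For what comes next, the level is B3LYP-D3(BJ)/def2-SVP in the gas phase and the energies are given in electronic energy, unless something else is named; a barrier is counted from the separated molecules.

How high is the barrier at the level of the geometry, and what do the other two levels make of it? Here the calculation answers as follows: keeping the structures of the saddle point and of the minima on both sides as B3LYP-D3(BJ)/def2-SVP gave them, the barrier in electronic energy above the separated molecules in the gas phase is 16.7 kcal/mol at B3LYP-D3(BJ)/def2-SVP, 26.7 kcal/mol at M06-2X/def2-TZVP and 26.0 kcal/mol at ωB97M-V/def2-TZVP.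

How large is each shift against the geometry's own level? For the one level, set against B3LYP-D3(BJ)/def2-SVP, M06-2X/def2-TZVP//B3LYP-D3(BJ)/def2-SVP raises the barrier, counted from the separated molecules, by 10.1 kcal/mol, both in electronic energy in the gas phase. For the other, set against B3LYP-D3(BJ)/def2-SVP, ωB97M-V/def2-TZVP//B3LYP-D3(BJ)/def2-SVP raises the barrier, counted from the separated molecules, by 9.3 kcal/mol, both in electronic energy in the gas phase.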